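On sight of `Cl[C:2]#[N+:5][N-:9]c1ccccc1.Fc1c(F)c(F)c([C:1]#[CH:3])c(F)c1F>>Fc1c(F)c(F)c(-[c:1]2[c:2](Cl)[n:5][n:9](-c3ccccc3)[cH:3]2)c(F)c1F`, a forecaster would think of a five-membered ring closing. Two bonds form, C2-C1 and N9-C3, and the ring holds C1, C2, N5, N9 and C3. The chlorine stands on C2, the phenyl group on N9 and the pentafluorophenyl group on C1, and C3 keeps its hydrogen. As drawn, from left to right, this step is a 1,3-dipolar cycloaddition of a nitrile imine to an alkyne. Partner A is `Cl[C:2]#[N+:5][N-:9]c1ccccc1`, which bears C2, N5 and N9, and partner B is `[CH:3]#[C:1]c1c(F)c(F)c(F)c(F)c1F`, which bears C1 and C3.

How high should the barrier be? The forecaster reasoned that the chlorine and the phenyl group made the dipole fairly electrophilic. It reasoned that the pentafluorophenyl group drained electron density from the alkyne. Two electron-poor partners would be mismatched, and that should push the barrier up. The forecaster judged the orientation drawn to be the less comfortable one, since it mistook C3, which an acceptor on C1 makes the alkyne's electrophilic end, for the better nucleophilic site and so thought that C3 should prefer to meet C2. The forecaster reasoned that a bimolecular step should also pay an entropic cost.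

Which forming bond should be the shorter? The forecaster reasoned that the carbon end of the dipole carried the larger orbital coefficient. C2-C1 should therefore be the shorter of the two, with N9-C3 lagging behind it.

Where should the transition state sit on the path? The forecaster expected the new ring to carry the step strongly downhill. Both new bonds should then still be long at the saddle point, and the transition state should be early.

Now the calculation. Here the level is ωB97M-V/def2-TZVP//B3LYP-D3(BJ)/def2-SVP in the gas phase, energies are told in free energy (harmonic, 1 M) and a barrier is measured from the separated molecules, save where something else is named. The whole step comes to a reaction energy of -100.5 kcal/mol in free energy (harmonic, 1 M) between the separate, relaxed molecules of the two sides at ωB97M-V/def2-TZVP//B3LYP-D3(BJ)/def2-SVP in the gas phase. The path runs in one stage, and the climb to its saddle point comes out as a 14.4 kcal/mol barrier in free energy (harmonic, 1 M) above the separated molecules at ωB97M-V/def2-TZVP//B3LYP-D3(BJ)/def2-SVP in the gas phase. The blind forecast of 25.0 kcal/mol for the barrier in free energy (harmonic, 1 M) above the separated molecules at ωB97M-V/def2-TZVP//B3LYP-D3(BJ)/def2-SVP in the gas phase came out 10.6 kcal/mol too high.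

What does the saddle point cost each partner? The electronic distortion energy of partner A at B3LYP-D3(BJ)/def2-SVP in the gas phase, 8.1 kcal/mol, is larger than that of partner B, 4.3 kcal/mol. Against that stands an electronic interaction energy of -11.9 kcal/mol between the two distorted partners at the transition state at B3LYP-D3(BJ)/def2-SVP in the gas phase.

What passes between the partners? Across the frontier orbitals, the gap from the HOMO of partner A to the LUMO of partner B at B3LYP-D3(BJ)/def2-SVP, 4.3 eV, is smaller than the gap from the HOMO of partner B to the LUMO of partner A at B3LYP-D3(BJ)/def2-SVP, 4.8 eV. The bond orders are of Wiberg's kind, in the IAO basis and the charges are IAO charges, at B3LYP-D3(BJ)/def2-SVP. Partner A has given up 0.04 e of charge at the transition state, and partner B has taken up 0.04 e of charge at the transition state.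

How long are the forming bonds? The optimised saddle point has C2-C1 at 2.38 Å at the transition state. The forecast of 2.25 Å for C2-C1 came out 0.13 Å too short, which counts as a hit. It also has N9-C3 at 2.40 Å. The forecast of 2.45 Å for N9-C3 came out 0.05 Å too long, which counts as a hit. In the finished ring the calculation shows C2-C1 at 1.43 Å at the product end of the path and N9-C3 at 1.36 Å.

How far have the bonds come? The two new bonds stand at a bond order of 0.18 for C2-C1 at the transition state and a bond order of 0.18 for N9-C3. The bonds of the partners carry a bond order of 1.42 for N5-N9, a bond order of 2.01 for C2-N5 and a bond order of 2.60 for C1-C3. The two forming bonds have made 14% of their change in bond order on average. At the transition state, C2-C1 and N9-C3 are about equally far along, with a synchronicity of 1.00 at the transition state. The blind forecast that the transition state would be early holds: the saddle point is early.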